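The step on the page is `C#[C:5][CH:6](N)[O:7][C:4](C)=O>>N[CH:6]=[O:7].C#[C:5][C:4](C)=O`. The forecaster pictured a metathesis-like exchange among four atoms. Reading the drawing as a synthetic chemist, I start with what is joined to what. C6 carries the amino group, the alkyne through C5, and the oxygen O7. O7 in turn is joined to the acetyl carbon C4. On the right of the arrow stand two molecules. One holds C6 and O7 with the amino group still on C6, and the other holds the acetyl group sitting directly on the alkyne carbon C5. So C4-C5 forms, C6-C5 and C4-O7 break, and C6-O7 rises to a double bond.

The forecaster judged a four-center shuffle of sigma bonds to be thermally unfavorable in orbital terms. The forecaster reasoned that the only relief would come from the polarity of the partners. The amino group on C6 should push electrons toward the new carbonyl and weaken C6-C5, and the carbonyl on C4 should leave that carbon open to attack by C5. The alkyne was thought to help by holding negative charge at C5 in a linear orbital. The forecaster expected the barrier to sit above that of typical concerted shifts all the same, because two strong bonds would break within a four-membered array. It reasoned that the products would not be strongly stabilized relative to the starting ester.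

The geometry came next in that reasoning. The forecaster expected C4-C5 to remain long at the saddle point, since the carbonyl carbon would be only partly pyramidalized. It reasoned that C4-O7 would be clearly stretched but short of full cleavage. The forecaster concluded that these partial values would put the saddle point roughly midway between the two ends of the path.

Now for the calculation, where energies are given in electronic energy at M06-2X/def2-TZVP//B3LYP-D3(BJ)/def2-SVP in the gas phase, unless something else is named, and a barrier is counted from the minimum at the reactant end of the path. How high is the climb? The calculation arrives at a barrier of 62.7 kcal/mol in electronic energy above the minimum at the reactant end of the path at M06-2X/def2-TZVP//B3LYP-D3(BJ)/def2-SVP in the gas phase. The blind forecast of 55.0 kcal/mol for the barrier in electronic energy above the minimum at the reactant end of the path at M06-2X/def2-TZVP//B3LYP-D3(BJ)/def2-SVP in the gas phase was 7.7 kcal/mol too low. The balance of the whole step comes out as a reaction energy of 3.3 kcal/mol in electronic energy between the minima at the two ends of the path at M06-2X/def2-TZVP//B3LYP-D3(BJ)/def2-SVP in the gas phase.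

Which distances does the ring of four atoms show? Take the new bond on the acetyl carbon to begin with. The optimised structure has C4-C5 at 1.46 Å at the product end of the path and C4-C5 at 1.91 Å at the transition state. The forecast of 2.00 Å for C4-C5 was 0.09 Å too long, which counts as a hit.

The other bond on that carbon is the one to oxygen. It runs from C4-O7 at 1.35 Å at the reactant end of the path to C4-O7 at 1.59 Å at the transition state. The forecast of 1.90 Å for C4-O7 was 0.31 Å too long.

That leaves the bond between the alkyne and the carbon bearing the amino group. It runs from C6-C5 at 1.48 Å at the reactant end of the path to C6-C5 at 2.03 Å at the transition state. Of the two carbon-carbon distances, C4-C5 at the transition state, 1.91 Å, is shorter than C6-C5, 2.03 Å.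

Distances tell only part of it, and a chemist also wants to know how far each bond has come. Here charges are IAO charges and bond orders are Wiberg bond orders in the IAO basis, at B3LYP-D3(BJ)/def2-SVP. The three bonds in play show a bond order of 0.46 for C4-C5 at the transition state, a bond order of 0.35 for C6-C5 and a bond order of 0.62 for C4-O7. The carbonyl in the making shows a bond order of 1.15 for C6-O7. The bond order of C6-C5 at the transition state, 0.35, is smaller than that of C4-O7, 0.62.

Turned into progress, C4-C5 has made 44% of its change in bond order at the transition state, and C4-O7 has made 42% of its change in bond order. At the transition state, C4-C5 and C4-O7 are about equally far along. For the bond to the alkyne, C6-C5 has made 65% of its change in bond order at the transition state. On average the three forming and breaking bonds stand at 50% of their change in bond order. Over the whole path, along the path the bonds change in one stage. Concerning position along the path, the blind forecast that the transition state would be central holds: this is a central transition state.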